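`CC/[CH:2]=[N+:6](/C)[O-:7].N#C/[CH:4]=[CH:8]/C#N`

The bonds to be made are C2-C4 and O7-C8, in the reaction `CC/[CH:2]=[N+:6](/C)[O-:7].N#C/[CH:4]=[CH:8]/C#N>>CC[C@H:2]1[N:6](C)[O:7][C@H:8](C#N)[C@H:4]1C#N`. No drawn bond has to break. C2-N6 drops to a single bond, and C4-C8 drops to a single bond. C2 carries the ethyl group and a hydrogen, N6 carries the methyl group and O7, and the formal charges stand as plus on N6 and minus on O7. In the other molecule, C4 and C8 each carry a cyano group and a hydrogen.

In the drawn product C2, C4, C8, O7 and N6 make up a ring of five atoms. N6 ends up with three single bonds, to C2, to O7 and to its methyl group. O7 stands between N6 and C8, and C4 stands between C2 and C8. The ethyl group, the methyl group and both cyano groups stay on the atoms that carried them.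

The step drawn here, read from left to right, is a 1,3-dipolar cycloaddition of a nitrone to an alkene.

To follow the step along its path, two conventions come in. Unless something else is named, an energy here is an electronic energy at B3LYP-D3(BJ)/def2-SVP in the gas phase and a barrier is counted from the complex of the two partners. By bond order is meant the Wiberg bond order in the IAO basis, by charge the IAO charge. The atoms to watch are the pairs C2 and C4, O7 and C8: at 3% of the stretch of the path in which the bonds change, the electronic energy at B3LYP-D3(BJ)/def2-SVP in the gas phase is 3.6 kcal/mol above the complex of the two partners, with C2-C4 at 2.80 Å (bond order 0.07), O7-C8 at 2.45 Å (0.10).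

Where does the transition state lie? The transition state is reached at 55% of the stretch of the path in which the bonds change.

How high does that saddle point stand? The calculation finds a barrier of 13.4 kcal/mol above the complex of the two partners, in electronic energy at B3LYP-D3(BJ)/def2-SVP in the gas phase. Beside it stands a barrier of 15.4 kcal/mol above the complex of the two partners, in electronic energy at ωB97M-V/def2-TZVP//B3LYP-D3(BJ)/def2-SVP in the gas phase.

How far have the bond changes come at that saddle point? Judged by how far the bond changes have come at the transition state, 42% on average (under 40% early, over 60% late), the transition state is central; the per cent of the stretch says where it lies on the way, which is another measure.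

C2-C4 joins the two carbon ends of the new ring, and O7-C8 joins the oxygen to the carbon. Which of the two has come further at the transition state? At the transition state, C2-C4 and O7-C8 are about equally far along.

And along the path, do C2-C4 and O7-C8 change together or one after the other? Along the path C2-C4 and O7-C8 change together. Bond by bond, C2-C4 reaches half of its change at 60% of the stretch of the path in which the bonds change, and O7-C8 reaches half of its change at 61% of that stretch.

Now C2 with C4 and O7 with C8 once more: at 99% of the stretch of the path in which the bonds change, the electronic energy at B3LYP-D3(BJ)/def2-SVP in the gas phase is 7.9 kcal/mol below the complex of the two partners, with C2-C4 at 1.66 Å (bond order 0.88), O7-C8 at 1.51 Å (0.89). The point at 99% of that stretch is not the path's end: its energy stands 5.1 kcal/mol above the minimum at the product end of the path. The step has a -13.0 kcal/mol reaction energy between the minima at the two ends of the path, in electronic energy at B3LYP-D3(BJ)/def2-SVP in the gas phase.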